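Here is the step I have to think through: `CC(=O)[C@@:7]1([S@@:6](C)=[O:9])CCCC[CH2:5]1>>CC(=O)[C:7]1=[CH:5]CCCC1.C[S:6][OH:9]`. I begin at C7. It carries the acetyl group and the sulfinyl sulfur S6, and it is a member of the ring. S6 bears a methyl group and the oxygen O9. The neighbouring ring carbon C5 carries H5.

The step drawn here, read from left to right, is a sulfoxide syn elimination.

Now the bookkeeping. H5-C5 breaks. C7-S6 breaks. H5-O9 forms. C5-C7 rises to a double bond, and S6-O9 drops to a single bond. The ring keeps the acetyl group on C7. Methyl, sulfur, oxygen and H5 leave as one small molecule.

What would one expect from the structures alone? The forecaster reasoned that C7 would become electron-poor as S6 left. It argued that the acetyl group would be a poor partner for that loss. That should hold back the C7-S6 cleavage. The forecaster reasoned that the proton transfer would then run further than the cleavage. It thought that a tertiary C7, a flexible ring and a conjugated product alkene should lower the barrier. The forecaster judged that the barrier would come from a balance of that electronic penalty against these helps. The forecaster expected C7-S6 to stretch to a partial cleavage short of a dominant one. It reasoned that H5-C5 would stretch to a larger relative advance toward the product. The forecaster concluded that H5-C5 would be further along than C7-S6.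

Now the saddle point. The optimised structure has a single imaginary frequency of 742i cm-1. What moves there? H5-O9 makes up 60% of the stretching of the three forming and breaking bonds in the imaginary mode, and H5-C5 makes up 39% of the stretching of the three forming and breaking bonds in the imaginary mode.

How long are the bonds in question? The calculation finds 1.36 Å for H5-O9 and 1.26 Å for H5-C5 and 2.57 Å for C7-S6 at the transition state. The forecast of 1.40 Å for H5-C5 came out 0.14 Å too long. The forecast of 2.25 Å for C7-S6 came out 0.32 Å too short.

How far has each bond come? By bond order is meant the Wiberg bond order in the IAO basis, by charge the IAO charge, at B3LYP-D3(BJ)/def2-SVP. The saddle point has H5-C5 with a bond order of 0.54 at the transition state, beside H5-O9 with a bond order of 0.34. Along the path H5-C5 and H5-O9 change together. In the ring I find C5-C7 with a bond order of 1.29 at the transition state. The bond order of C7-S6 at the transition state, 0.31, is smaller than that of H5-C5, 0.54. H5-C5 stands at 42% of its change in bond order at the transition state, and C7-S6 stands at 60% of its change in bond order. The blind forecast that H5-C5 would be further along than C7-S6 at the transition state has the numbers leaning against it: they put C7-S6 ahead, though not by enough on every measure for a firm call. The three forming and breaking bonds have made 48% of their change in bond order on average at the transition state. The saddle point is central. Along the path the bonds change in one stage.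

How high is the climb? Barriers are counted from the minimum at the reactant end of the path; unless something else is named they are given in electronic energy with zero-point energy, in the gas phase, at ωB97X-D/def2-TZVP//B3LYP-D3(BJ)/def2-SVP. For this step I get a barrier in electronic energy with zero-point energy above the minimum at the reactant end of the path at ωB97X-D/def2-TZVP//B3LYP-D3(BJ)/def2-SVP in the gas phase that comes to 25.0 kcal/mol. The blind forecast of 26.0 kcal/mol for the barrier in electronic energy with zero-point energy above the minimum at the reactant end of the path at ωB97X-D/def2-TZVP//B3LYP-D3(BJ)/def2-SVP in the gas phase came out 1.0 kcal/mol too high, which counts as a hit.

Where does the step end? The calculation closes the path with a 0.1 kcal/mol reaction energy in electronic energy with zero-point energy between the minima at the two ends of the path at ωB97X-D/def2-TZVP//B3LYP-D3(BJ)/def2-SVP in the gas phase.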